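Student: When this imine gives up a hydrogen molecule, how high is the barrier, and what does the transition state look like?

The forecaster thought at once of a hydrogen molecule being pushed out of a framework that offers it no help. Let me lay the atoms out, and then we can walk through that reasoning. The reactant is `C/[CH:9]=[N:2]/[CH:1](C)C`. H9 sits on C9, the carbon of the carbon-nitrogen double bond, and H1 sits on C1, the carbon of the isopropyl group on the other side of N2. In the step `C/[CH:9]=[N:2]/[CH:1](C)C>>C[C-:9]=[N+:2]=[C:1](C)C.[H][H]`, C9-H9 breaks, C1-H1 breaks, and H9-H1 forms. What remains is `C[C-:9]=[N+:2]=[C:1](C)C`, drawn with a negative formal charge on C9 and a positive one on N2, beside `[H][H]`.

Now the forecast, made from these structures alone. The forecaster reasoned that there is no leaving group and no substituent able to steady a charge, and that the methyl groups could help only slightly. It thought that both bonds from carbon to hydrogen would have to be given up before the new bond between the hydrogens could repay anything. The barrier should therefore be a very large one, in the forecaster's view. The forecaster judged the product side to be costly, so the transition state was expected to look like the products. On the two breaking bonds, the forecaster argued that the bond at C9 is the stiffer one and that C9 would have to take on the character of a carbanion. It reasoned that the bond at C1 would give way more readily as C1 flattens. The stretch at C9 was thus expected to exceed the stretch at C1.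

Let us begin the calculated part with geometry. Both bonds start alike: the optimised reactant has C9-H9 at 1.11 Å at the reactant end of the path and C1-H1 at 1.11 Å. At the saddle point the calculation finds C9-H9 at 1.73 Å at the transition state. For this bond, the forecast of 1.60 Å for C9-H9 is 0.13 Å shorter than the calculated value and counts as a hit. Its partner across the nitrogen comes out as C1-H1 at 1.84 Å. The forecast of 1.50 Å for C1-H1 is 0.34 Å shorter than the calculated value. Set side by side, C9-H9 at the transition state, 1.73 Å, is shorter than C1-H1, 1.84 Å. The forecast that the stretch at C9 would exceed the stretch at C1 therefore does not hold. Between the two hydrogens the same structure has H9-H1 at 0.90 Å at the transition state, and the path ends with H9-H1 at 0.76 Å at the product end of the path.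

How far has each bond come by then? A word on definitions: charges are IAO charges and bond orders are Wiberg bond orders in the IAO basis, at B3LYP-D3(BJ)/def2-SVP. For the breaking bonds, C9-H9 has covered 71% of the way to its product bond order at the transition state, and C1-H1 has covered 75% of the way to its product bond order. For the new bond, H9-H1 has covered 68% of the way to its product bond order. Across the set, on average the three forming and breaking bonds stand at 71% of their change in bond order. On where the saddle point lies along the path, the blind forecast that the transition state would be late holds: this is a late transition state.

You may also ask whether the three changes happen in turn. In the computed path, along the path the bonds change in one stage, and the saddle point has a synchronicity of 0.98 at the transition state.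

That leaves your question about the height. The convention comes beforehand: the level is ωB97M-V/def2-TZVP//B3LYP-D3(BJ)/def2-SVP in the gas phase and the energies are given in electronic energy, unless something else is named; a barrier is counted from the minimum at the reactant end of the path. The two ends of the path are separated by a reaction energy of 61.7 kcal/mol in electronic energy between the minima at the two ends of the path at ωB97M-V/def2-TZVP//B3LYP-D3(BJ)/def2-SVP in the gas phase. The climb to the saddle point comes out as a barrier of 77.4 kcal/mol in electronic energy above the minimum at the reactant end of the path at ωB97M-V/def2-TZVP//B3LYP-D3(BJ)/def2-SVP in the gas phase. Against that number, the blind forecast of 90.0 kcal/mol for the barrier in electronic energy above the minimum at the reactant end of the path at ωB97M-V/def2-TZVP//B3LYP-D3(BJ)/def2-SVP in the gas phase lies 12.6 kcal/mol over the calculated value.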